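As someone who makes molecules for a living, I start where the forecaster started: with the structures, the bonds that change, the level and the medium. No number from the calculation was in its hands.

The step as drawn is `CC(=O)c1ccc(/[CH:5]=[CH:3]/[O:4][CH2:1][CH:7]=[CH2:2])cc1>>CC(=O)c1ccc([C@H:5]([CH2:2][CH:7]=[CH2:1])[CH:3]=[O:4])cc1`.

The step drawn here, read from left to right, is a Claisen-type [3,3]-sigmatropic rearrangement of an allyl vinyl or allyl aryl ether, sulfide or amine.

On the left, C5 carries the aryl ring with the acetyl group in the para position and is double-bonded to C3. C3 carries O4, and O4 is tied to C1 of the allyl group, whose far end is the C7-C2 double bond. On the right, C5 carries the allyl chain through C2, and C3 has become an aldehyde carbon. C5-C2 forms and O4-C1 breaks. C3-O4 rises to a double bond, C1-C7 rises to a double bond, C5-C3 drops to a single bond and C7-C2 drops to a single bond. The six atoms C5, C3, O4, C1, C7 and C2 make up the ring in which all this happens.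

The forecaster reasoned that the aryl ring on C5 would pull two ways. It expected the conjugation of that ring with the vinyl ether double bond to be partly given up as C5 turned pyramidal, and that loss should raise the barrier. The forecaster thought the same ring should spread out the partial radical or anionic character building at C5. The forecaster concluded that the two effects should roughly cancel, and that the barrier would sit slightly above that of a plain allyl vinyl ether. The forecaster expected the breaking bond to be strongly stretched at the transition state and the forming bond to be still long. The forecaster argued that the aryl ring should push the structure toward the dissociative side. It expected the transition state to be central.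

Now to the calculation, where energies are given in free energy (low modes after Grimme, 1 atm) at B3LYP-D3(BJ)/def2-SVP in the gas phase, unless something else is named, and a barrier is counted from the minimum at the reactant end of the path. The climb comes out as a 25.5 kcal/mol barrier in free energy (low modes after Grimme, 1 atm) above the minimum at the reactant end of the path at B3LYP-D3(BJ)/def2-SVP in the gas phase. The blind forecast of 28.0 kcal/mol for the barrier in free energy (low modes after Grimme, 1 atm) above the minimum at the reactant end of the path at B3LYP-D3(BJ)/def2-SVP in the gas phase came out 2.5 kcal/mol too high. For the step from end to end, the calculation has a -11.8 kcal/mol reaction energy in free energy (low modes after Grimme, 1 atm) between the minima at the two ends of the path at B3LYP-D3(BJ)/def2-SVP in the gas phase.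

Next, the bond that breaks. The optimised structures have O4-C1 at 1.43 Å at the reactant end of the path and O4-C1 at 1.97 Å at the transition state. The forecast of 1.95 Å for O4-C1 came out 0.02 Å too short, which counts as a hit.

Then the bond that forms. For this one the calculation shows C5-C2 at 1.54 Å at the product end of the path and C5-C2 at 2.39 Å at the transition state. The forecast of 2.30 Å for C5-C2 came out 0.09 Å too short, which counts as a hit.

Lengths are one measure, and the electrons give another. Bond orders are Wiberg bond orders in the IAO basis and charges are IAO charges. The structure holds C5-C2 with a bond order of 0.27 at the transition state and O4-C1 with a bond order of 0.39. On the way to double bonds stand C3-O4 with a bond order of 1.44 and C1-C7 with a bond order of 1.39. The old double bonds have C5-C3 with a bond order of 1.42 and C7-C2 with a bond order of 1.55.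

How far along is each of the two main bonds? C5-C2 has made 28% of its change in bond order, and O4-C1 has made 58% of its change in bond order. At the transition state, C5-C2 is less advanced than O4-C1, with a synchronicity of 0.65 at the transition state. The path runs in one stage. On average the two forming and breaking bonds stand at 43% of their change in bond order at the transition state. The blind forecast that the transition state would be central holds: the transition state is central.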